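`[CH2:9]=[CH2:7].C[C:1](=[O:6])[O:4][OH:10]>>[CH2:9]1[CH2:7][O:10]1.C[C:1]([OH:6])=[O:4]`

`COC[CH:7]=[CH2:9].C[C:1](=[O:6])[O:4][OH:10]>>COC[C@H:7]1[CH2:9][O:10]1.C[C:1]([OH:6])=[O:4]`

The two reactions drawn here belong to one class: read from left to right, each is an epoxidation of an alkene by a peracid (the Prilezhaev reaction).

One group differs: on C7 the hydrogen member has a hydrogen, and the methoxymethyl member has a methoxymethyl group, a methylene joined through an ether oxygen to a methyl. Note to self: C7 is itself a reacting atom, an alkene carbon that gains a bond to oxygen, and the group sits directly on it. The alkene is ethene in the hydrogen member and allyl methyl ether in the methoxymethyl member, with C9 as the terminal methylene in both. The oxidant is the same molecule in both, peracetic acid. C1 is its carbonyl carbon, double-bonded to O6 and single-bonded to O4; O4 is linked to O10, and O10 carries H10. The bond changes are common to both: C9-O10 and C7-O10 form, O10-O4 and O10-H10 break, and H10-O6 forms. C9-C7 drops to a single bond, C1-O6 drops to a single bond, and O4-C1 rises to a double bond. O10 ends up in a three-membered ring with C7 and C9. That ring is plain oxirane in the hydrogen member; in the methoxymethyl member it carries the group on C7, a stereocentre as drawn. The remainder of the peracid leaves as acetic acid, with the former H10 on O6.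

No structure is optimised anew in the solvent model: the geometries are the gas-phase ones; a barrier means, for both members, the height above the separated molecules; a gap is called only where it is larger than 1.0 kcal/mol; the numbers compared are electronic energies at B3LYP-D3(BJ)/def2-SVP.

The hydrogen member's barrier stands at 16.0 kcal/mol and the methoxymethyl member's at 12.0 kcal/mol in the gas phase; the gap is 4.0 kcal/mol, and the lower barrier is the methoxymethyl member's.

In a conductor-like polarizable continuum model of toluene the barrier is 14.9 kcal/mol for the hydrogen member and 11.6 kcal/mol for the methoxymethyl member; the gap is 3.3 kcal/mol, and the lower barrier is the methoxymethyl member's.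

The change from the gas phase to the conductor-like model of toluene moves the hydrogen member's barrier by -1.1 kcal/mol and the methoxymethyl member's by -0.4 kcal/mol; the gap, the methoxymethyl member's barrier less the hydrogen member's, goes from -4.0 kcal/mol to -3.3 kcal/mol: a move of 0.7 kcal/mol.

Among 549 counted pairs that 402 reactions of the class form, a barrier's move has a median size of 0.8 kcal/mol, a gap's move one of 0.3 kcal/mol, and eight of ten gaps move by no more than 0.7 kcal/mol; among the 388 pairs with a called gap in the gas phase the order is the same in the conductor-like model of toluene for 357, the other way round for none and too close to call for 31; this pair is one of those counted.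

Turning to a further pair of the class, the gap in the conductor-like model of toluene is usually found within 0.7 kcal/mol of the gap in the gas phase; a single barrier is another matter: its median move, 0.8 kcal/mol, is at least twice the gap's, 0.3 kcal/mol; these numbers are on the change of medium alone, not on how true the continuum model is.

With 0.7 kcal/mol, the move of this pair's gap lies within the 0.7 kcal/mol that eight of ten keep; the order of the two holds, with the methoxymethyl member the lower in the gas phase as in the conductor-like model of toluene.

How often such an estimate holds was counted on some computed cases of the class; for further cases it may hold less often.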